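A: Read the drawing of `[H]/N=[C:7](/C)[NH:6][CH2:2][O:3]C` before anything else. C7 is an amidine carbon: it bears a methyl group, an imine nitrogen with its hydrogen, and N6. N6 carries one hydrogen and is bonded to the methylene carbon C2. C2 is bonded to O3, and O3 bears a methyl group.

B: And the product side?

A: Two molecules, `[NH:6]=[CH2:2]` and `[H]/N=[C:7](\C)[O:3]C`. C7-O3 forms. N6-C7 breaks, and C2-O3 breaks. C2-N6 rises to a double bond. The reacting atoms N6, C2, O3 and C7 make a ring of four atoms at the saddle point.

B: What would one say from the structures alone?

A: The forecaster reasoned that so tight a ring should cost energy and that nothing in the molecule would ease it greatly. The forecaster argued that the N6 lone pair should support C2 as its oxygen departs, and that C7 should be ready to accept O3. It reasoned that the ring would set the barrier. The forecaster expected N6-C7 to be stretched beyond a single bond, while it pictured C7-O3 as long and only partly made. The forecaster concluded that N6-C7 would be further along than C7-O3.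

The RGD1 data set gives the saddle point and the energies: electronic energies at B3LYP-D3/TZVP in the gas phase, each side as the set optimised it, each molecule on its own. Ours, on the set's geometries, are the bond orders (Wiberg, IAO basis) and the IAO charges, at B3LYP-D3(BJ)/def2-SVP. The set assigned the saddle point to this reaction with a trained classifier, and it reports no path followed from it at a DFT level.

B: How long are the three bonds in the ring?

A: The optimised saddle point has C7-O3 at 1.82 Å and N6-C7 at 1.91 Å and C2-O3 at 1.90 Å at the transition state.

B: Take the new bond to oxygen.

A: The forecast of 1.95 Å for C7-O3 was 0.13 Å too long, which counts as a hit.

B: Now the amidine bond that is given up.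

A: Here the forecast of 1.85 Å for N6-C7 was 0.06 Å too short, which counts as a hit.

B: How far has each bond come?

A: In shares of bond order, C7-O3 stands at 44% of its change in bond order, and N6-C7 stands at 62% of its change in bond order. For the bond of the methylene carbon to oxygen, C2-O3 stands at 57% of its change in bond order.

B: The two breaking bonds, side by side?

A: At the transition state, N6-C7 and C2-O3 are about equally far along.

B: And breaking against forming?

A: The blind forecast that N6-C7 would be further along than C7-O3 at the transition state has the numbers leaning in its favour: they put N6-C7 ahead, though not by enough on every measure for a firm call.

B: Where does that put the saddle point between the two sides?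

A: This is a central transition state.

B: How high is the climb?

A: The calculation finds a barrier of 69.8 kcal/mol above the reactant.

B: Against what had been said blind?

A: The blind forecast of 44.0 kcal/mol for the barrier was 25.8 kcal/mol too low.

B: How do the two sides compare?

A: The two products come with an 18.5 kcal/mol reaction energy.

B: The way back?

A: It meets a 51.3 kcal/mol reverse barrier above the separate products.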